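`C[C@H:7]1[O:5][CH:2]=[C:4]1Cl`

A methyl group and a hydrogen sit on C7, a chlorine atom sits on C4 and a hydrogen sits on C2, the three carbons that react in `C[C@H:7]1[O:5][CH:2]=[C:4]1Cl>>C/[CH:7]=[C:4](\Cl)[CH:2]=[O:5]`. As drawn, from left to right, this step is a four-electron ring opening of a 2H-oxete. The reactant is a neutral four-membered ring whose atoms run C7, O5, C2, C4 and back to C7. O5 is the sole heteroatom of the ring and is bonded to two carbons, C7 and C2. C2 and C4 share the one double bond of the ring, so each of them has three neighbours: C2 carries its hydrogen and O5, and C4 carries the chlorine atom and C7. C7 is the one saturated ring carbon and a stereocentre, with four different neighbours: O5, C4, the methyl carbon and a hydrogen. The methyl group and the chlorine atom therefore stand on adjacent ring carbons, joined by the single bond C4-C7. Four bonds change, all of them inside the ring. O5-C7 breaks, and the ring opens. O5-C2 rises to a double bond. C4-C7 rises to a double bond. C2-C4 drops to a single bond. No atom enters or leaves. The product is an open-chain aldehyde, with C2 as its carbonyl carbon, still bearing its hydrogen. C7 is no longer a stereocentre: it is an alkene carbon bearing the methyl group and a hydrogen, and as drawn that methyl group stands cis to the chlorine atom on C4. Gas phase, electronic energies, barriers from the reactant at its lowest located minimum; the geometries come from B3LYP-D3(BJ)/def2-SVP. At M06-2X/def2-TZVP this step's barrier is 29.3 kcal/mol, at ωB97M-V/def2-TZVP 26.5 kcal/mol: a move by -2.8 kcal/mol. Its class, 206 steps computed alike, has a median of -2.7 kcal/mol for that change, with eight of ten from -3.1 kcal/mol to -2.3 kcal/mol: this step lies inside that span. For a next step of this class computed alike: add the class's median to the barrier at M06-2X/def2-TZVP and allow for 0.4 kcal/mol: so near the sum came to the barrier at ωB97M-V/def2-TZVP in eight of ten or more of these steps. For this step the sum is 26.6 kcal/mol and the barrier at ωB97M-V/def2-TZVP 26.5 kcal/mol: 0.1 kcal/mol apart, within the allowance.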